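I start with the drawing: `C/[CH:3]=[N+:7](/C)[O-:5].FC(F)(F)C[C:2]#[CH:9]>>C[C@@H:3]1[N:7](C)[O:5][CH:9]=[C:2]1CC(F)(F)F`. C3 carries a methyl group and a hydrogen. N7 carries a methyl group and O5, and O5 bears the negative charge. On the other partner, C9 is the terminal alkyne carbon with its hydrogen. C2 carries a methylene, and that methylene carries the trifluoromethyl group. Two bonds must form: C3-C2 and O5-C9. C3-N7 drops to a single bond, and C2-C9 drops to a double bond. The product ring holds five atoms.

As drawn, from left to right, this step is a 1,3-dipolar cycloaddition of a nitrone to an alkyne.

What should the climb cost? The forecaster expected neither partner to be strongly polarized toward the other. It reasoned that the methylene would insulate the trifluoromethyl group from the triple bond. The forecaster argued that distorting the linear triple bond would cost energy. It reasoned that this orientation of the partners would add to the barrier. The end of the step should lie far below the start. The forecaster reasoned that trading two pi bonds for two single bonds would release much energy. It argued that losing the charge separation of the nitrone would add driving force.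

Now I need an energy. Unless something else is named, barriers are counted from the separated molecules and given in electronic energy, in the gas phase, at ωB97M-V/def2-TZVP//B3LYP-D3(BJ)/def2-SVP. The calculation arrives at a barrier of 14.1 kcal/mol in electronic energy above the separated molecules at ωB97M-V/def2-TZVP//B3LYP-D3(BJ)/def2-SVP in the gas phase. The blind forecast of 18.0 kcal/mol for the barrier in electronic energy above the separated molecules at ωB97M-V/def2-TZVP//B3LYP-D3(BJ)/def2-SVP in the gas phase came out 3.9 kcal/mol too high.

Next I move the zero. From the pair lying in contact, I get a barrier of 21.3 kcal/mol in electronic energy above the complex of the two partners at ωB97M-V/def2-TZVP//B3LYP-D3(BJ)/def2-SVP in the gas phase. Counted from the complex of the two partners the barrier in electronic energy at B3LYP-D3(BJ)/def2-SVP in the gas phase is 9.7 kcal/mol higher than counted from the separated molecules. Keep basis-set superposition in mind: with a double-zeta basis, partners that sit close use each other's basis functions, so the complex and the saddle point both come out a few kcal/mol too low relative to the separated molecules.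

Now I keep the geometries and change the method. Keeping the structures of the saddle point and of the minima on both sides as B3LYP-D3(BJ)/def2-SVP gave them, the barrier in electronic energy above the separated molecules in the gas phase is 8.1 kcal/mol at B3LYP-D3(BJ)/def2-SVP, 7.5 kcal/mol at B3LYP-D3(BJ)/6-31G(d), 13.1 kcal/mol at M06-2X/6-311+G(d,p), 16.8 kcal/mol at ωB97X-D/def2-TZVP and 14.1 kcal/mol at ωB97M-V/def2-TZVP. I measure each against the geometry's own level. Keeping the functional, going from B3LYP-D3(BJ)/def2-SVP to B3LYP-D3(BJ)/6-31G(d)//B3LYP-D3(BJ)/def2-SVP, in electronic energy in the gas phase, moves the barrier, counted from the separated molecules, by 0.6 kcal/mol: the two values count as about the same. Changing the functional and the basis, going from B3LYP-D3(BJ)/def2-SVP to M06-2X/6-311+G(d,p)//B3LYP-D3(BJ)/def2-SVP, in electronic energy in the gas phase, raises the barrier, counted from the separated molecules, by 5.0 kcal/mol. One more comparison: going from B3LYP-D3(BJ)/def2-SVP to ωB97X-D/def2-TZVP//B3LYP-D3(BJ)/def2-SVP, in electronic energy in the gas phase, raises the barrier, counted from the separated molecules, by 8.7 kcal/mol.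

Solvent comes last. I take acetonitrile: at B3LYP-D3(BJ)/def2-SVP, in electronic energy, a conductor-like polarizable continuum model of acetonitrile in place of the gas phase raises the barrier, counted from the separated molecules, by 4.7 kcal/mol. I switch the model: at B3LYP-D3(BJ)/def2-SVP, in electronic energy, the SMD (solvation model based on density) continuum model of acetonitrile in place of the gas phase raises the barrier, counted from the separated molecules, by 4.2 kcal/mol. Then toluene: at B3LYP-D3(BJ)/def2-SVP, in electronic energy, a conductor-like polarizable continuum model of toluene in place of the gas phase raises the barrier, counted from the separated molecules, by 2.6 kcal/mol. I switch the model again: at B3LYP-D3(BJ)/def2-SVP, in electronic energy, the SMD (solvation model based on density) continuum model of toluene in place of the gas phase raises the barrier, counted from the separated molecules, by 2.6 kcal/mol.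

Now I go to the end of the step. The path has a reaction energy that comes to -40.9 kcal/mol in electronic energy between the minima at the two ends of the path at B3LYP-D3(BJ)/def2-SVP in the gas phase. It also has a reaction energy that comes to -42.7 kcal/mol in electronic energy between the minima at the two ends of the path at ωB97M-V/def2-TZVP//B3LYP-D3(BJ)/def2-SVP in the gas phase. The reaction has a reaction energy that comes to -50.0 kcal/mol in electronic energy between the separate, relaxed molecules of the two sides at ωB97M-V/def2-TZVP//B3LYP-D3(BJ)/def2-SVP in the gas phase. The blind forecast of -40.0 kcal/mol for the reaction energy in electronic energy between the separate, relaxed molecules of the two sides at ωB97M-V/def2-TZVP//B3LYP-D3(BJ)/def2-SVP in the gas phase came out 10.0 kcal/mol too high.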